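What happens to this step's barrier when the kind of calculation changes, and what do I allow for on a next step of its kind?

Let us read the groups off the drawing: `COC[SiH2:8][O:3]/[CH:7]=[CH:6]\[C:2](C)=[O:4]>>COC[SiH2:8][O:4]/[C:2](C)=[CH:6]\[CH:7]=[O:3]`. The step drawn here, read from left to right, is a 1,5-shift of a silyl group between the two oxygens of a silyl enol ether of a 1,3-dicarbonyl compound.

Look at the reactant from the silicon outward. Si8 carries two hydrogens and a methoxymethyl group, attached through its methylene carbon, and its fourth bond goes to O3. O3 is also bonded to C7, a carbon with one hydrogen. C7 is joined by a double bond to C6, which also carries one hydrogen, and the drawing puts O3 and C2 on the same side of that double bond. C2 is the carbonyl carbon of a methyl ketone: it bears a methyl group, a single bond to C6 and a double bond to O4. O4 bears nothing else, and it is the one oxygen of the pair with no silicon on it. The methoxymethyl group and the two hydrogens stay on Si8 through the step, and the methyl group stays on C2.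

Now the bonds. O4-Si8 forms and O3-Si8 breaks. C2-C6 rises to a double bond, and C7-O3 rises to a double bond. O4-C2 drops to a single bond, and C6-C7 drops to a single bond. What is new in the product is an aldehyde at C7, which keeps its hydrogen, and a silyl enol ether at O4, with C2 holding the methyl group and O4, and with O4 and C7 on the same side of the new double bond.

On geometries from B3LYP-D3(BJ)/def2-SVP throughout: electronic energies in the gas phase, with barriers from the reactant at its lowest located minimum. +0.1 kcal/mol: by so much this step's barrier moves from B3LYP/def2-SVP, 7.1 kcal/mol, to B3LYP-D3(BJ)/def2-SVP, 7.2 kcal/mol. Its class, 96 steps computed alike, has a median of -0.3 kcal/mol for that change, with eight of ten from -0.8 kcal/mol to +0.4 kcal/mol: this step lies inside that span. The class's median move, -0.3 kcal/mol, is small: what counts on a next step of this class computed alike is the allowance: the barrier at B3LYP/def2-SVP with the median added came within 0.7 kcal/mol of the barrier at B3LYP-D3(BJ)/def2-SVP in eight of ten or more of these steps. For this step too the sum came within the allowance: 6.8 kcal/mol, 0.4 kcal/mol from its barrier at B3LYP-D3(BJ)/def2-SVP; with nothing added the two barriers lie 0.1 kcal/mol apart; this step is one of the 96 steps counted.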